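Bonds to break in `CC[n:2]1[n:3][c:7](-c2ccccc2Cl)[o:6][c:5]1=O>>CC[N-:2][N+:3]#[C:7]c1ccccc1Cl.O=[C:5]=[O:6]`: C7-O6 and N2-C5, with no new connection to make between atoms that start apart. As drawn, from left to right, this step is a loss of carbon dioxide from a 1,3,4-oxadiazol-2(3H)-one to a nitrile imine.

The reactant is a single five-membered ring with an exocyclic carbonyl group and two substituents, and it carries no formal charges. Walking the ring: N2 bears the ethyl group and is bonded to N3 and C5. N3 has no substituent of its own, only its ring neighbours N2 and C7. C7 bears the ortho-chlorophenyl group and is bonded to N3 and O6. O6 is the ring oxygen, between C7 and C5. C5 is the carbonyl carbon, with its exocyclic oxygen on a double bond. The two breaking bonds share no atom: O6-C5 links them along one side of the ring, the chain N2-N3-C7 along the other. Cutting both splits the ring into a two-atom piece and a three-atom piece.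

The two-atom piece, with the exocyclic oxygen, departs as carbon dioxide, `O=[C:5]=[O:6]`: C5-O6 rises to a double bond, and C5 now bears two double bonds to oxygen. The three-atom piece becomes the open chain `CC[N-:2][N+:3]#[C:7]c1ccccc1Cl`: C7-N3 rises to a triple bond, N3 bears a formal positive charge, and N2 bears a formal negative charge.

Gas phase, electronic energies, barriers from the reactant at its lowest located minimum; the geometries come from B3LYP-D3(BJ)/def2-SVP. 56.0 kcal/mol at M06-2X/def2-TZVP, 57.2 kcal/mol at ωB97M-V/def2-TZVP: this step's barrier moves by +1.2 kcal/mol between the two. Among the 111 steps of its class computed alike the median move is +0.9 kcal/mol; between +0.5 kcal/mol and +1.5 kcal/mol lie eight of ten: this step lies inside that span. The class's median added to the barrier at M06-2X/def2-TZVP estimates the barrier at ωB97M-V/def2-TZVP for a next step computed alike, 0.6 kcal/mol being the allowance: for eight of ten or more of the counted steps the allowance was enough. If nothing is added, this step's barrier at M06-2X/def2-TZVP is 1.2 kcal/mol off the one at ωB97M-V/def2-TZVP; adding the median gives 56.9 kcal/mol and leaves 0.3 kcal/mol: within the allowance. This step is one of the 111 steps counted.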